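`N#CC/[CH:6]=[CH:5]/[CH2:7][B:2](Cl)Cl>>N#CC[C@H:6]([CH:5]=[CH2:7])[B:2](Cl)Cl`
`Cl[B:2](Cl)[CH2:7]/[CH:5]=[CH:6]/c1ccc(Br)cc1>>Cl[B:2](Cl)[C@@H:6](c1ccc(Br)cc1)[CH:5]=[CH2:7]`
The two reactions drawn here belong to one class: read from left to right, each is a 1,3-borotropic shift of an allylboron compound.

One thing differs between the two drawings: the group on C6. In the cyanomethyl member it is a methylene carrying a cyano group; in the 4-bromophenyl member it is a benzene ring joined to C6 through one ring carbon, with bromine at the para position. Each reactant is a dichloroborane: B2 carries two chlorines and sits on the methylene carbon C7. C7 is bonded to C5, and C5 is double-bonded to C6, with the chain drawn trans across that double bond. In both members, B2-C6 forms and B2-C7 breaks in the same step. C7-C5 rises to a double bond and C5-C6 drops to a single bond. The varied group stands directly on a reacting atom: C6 is the carbon that takes on the boron. None of the group's own bonds changes. Each product is a dichloroborane too, with B2 now on C6. C6 carries B2, one hydrogen, the varied group and a vinyl group made of C5 and C7, and it is drawn as a stereocentre.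

At 1.0 kcal/mol or less a gap counts as too close to call; one set of geometries, from the gas phase, serves both media; for either member a barrier is the height above the reactant at its lowest located minimum; every barrier below is an electronic energy at B3LYP-D3(BJ)/def2-SVP. In the gas phase the calculation gives 24.7 kcal/mol for the cyanomethyl member and 26.1 kcal/mol for the 4-bromophenyl member: the cyanomethyl member has the lower barrier, by 1.4 kcal/mol. In a conductor-like polarizable continuum model of acetonitrile the barrier is 22.1 kcal/mol for the cyanomethyl member and 23.3 kcal/mol for the 4-bromophenyl member, a gap of 1.2 kcal/mol with the cyanomethyl member as the lower. Set against the gas phase, the conductor-like model of acetonitrile moves the cyanomethyl member's barrier by -2.6 kcal/mol and the 4-bromophenyl member's by -2.8 kcal/mol; the 4-bromophenyl member's barrier less the cyanomethyl member's makes a gap of +1.4 kcal/mol before the change and of +1.2 kcal/mol after, a move of 0.2 kcal/mol. Across 130 counted pairs of 95 reactions in this class, the sizes of the moves have these medians: 2.6 kcal/mol for a barrier, 0.3 kcal/mol for a gap; for eight of ten gaps the move is 0.5 kcal/mol or less; 88 of the pairs have a gap that is called in the gas phase: in the conductor-like model of acetonitrile the order is kept in 82 of these, turned round in none and too close to call in 6; this pair is among those counted. If a further pair of this class is in question, what the gap is in the gas phase serves as the estimate in the conductor-like model of acetonitrile, and eight of ten stay within 0.5 kcal/mol of that; the barriers themselves move at least twice as far: 2.6 kcal/mol in the median against 0.3 kcal/mol; what is counted is what the change of medium does to a pair's gap, not the error of the continuum model. Here the gap moves by 0.2 kcal/mol, which is within the allowance of 0.5 kcal/mol; the cyanomethyl member has the lower barrier in the gas phase and in the conductor-like model of acetonitrile alike: the order holds.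

How often such an estimate holds was counted on some computed cases of the class; for further cases it may hold less often.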